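I look at the drawing: `COc1cccc([C@H:4]2[CH:3]=[C:7](C(F)(F)F)[O:9]2)c1>>COc1cccc(/[CH:4]=[CH:3]/[C:7](C(F)(F)F)=[O:9])c1`. The left side has a four-membered ring. Its atoms are O9, C4, C3 and C7. C4 carries one hydrogen and a phenyl ring, and that phenyl ring has a methoxy group meta to C4. C7 carries a trifluoromethyl group. C3 carries one hydrogen. O9 joins C7 to C4. C3 and C7 share the ring's double bond.

As drawn, from left to right, this step is a four-electron ring opening of a 2H-oxete.

I go through the bonds. O9-C4 breaks. C7-C3 drops to a single bond. C3-C4 rises to a double bond. O9-C7 rises to a double bond.

Three things stay open. How high is the saddle point over the ring? Which number do I mean by that height, once I leave the bare electronic energy? And how does that number move when only the level changes?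

I fix my terms now. Energies are given in electronic energy at ωB97M-V/def2-TZVP//B3LYP-D3(BJ)/def2-SVP in the gas phase, unless something else is named, and a barrier is counted from the reactant at its lowest located minimum.

I start from the bare figure. The ring faces a 19.6 kcal/mol barrier in electronic energy above the reactant at its lowest located minimum at ωB97M-V/def2-TZVP//B3LYP-D3(BJ)/def2-SVP in the gas phase. I take in zero-point energy and write down an 18.3 kcal/mol barrier in electronic energy with zero-point energy above the reactant at its lowest located minimum at ωB97M-V/def2-TZVP//B3LYP-D3(BJ)/def2-SVP in the gas phase. Thermal terms come next, and I note an 18.2 kcal/mol barrier in enthalpy above the reactant at its lowest located minimum at ωB97M-V/def2-TZVP//B3LYP-D3(BJ)/def2-SVP in the gas phase. For the free energy I note an 18.6 kcal/mol barrier in free energy (harmonic, 1 atm) above the reactant at its lowest located minimum at ωB97M-V/def2-TZVP//B3LYP-D3(BJ)/def2-SVP in the gas phase. With the low modes treated differently, I note an 18.4 kcal/mol barrier in free energy (low modes after Grimme, 1 atm) above the reactant at its lowest located minimum at ωB97M-V/def2-TZVP//B3LYP-D3(BJ)/def2-SVP in the gas phase.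

One more choice remains. A standard state is the reference concentration of a dissolved species, or the reference pressure of a gas, at which its free energy is quoted. I change that reference and note an 18.6 kcal/mol barrier in free energy (harmonic, 1 M) above the reactant at its lowest located minimum at ωB97M-V/def2-TZVP//B3LYP-D3(BJ)/def2-SVP in the gas phase. For the other treatment of the low modes I note an 18.4 kcal/mol barrier in free energy (low modes after Grimme, 1 M) above the reactant at its lowest located minimum at ωB97M-V/def2-TZVP//B3LYP-D3(BJ)/def2-SVP in the gas phase.

That closes the kinds of energy. I keep the geometries now and change only the method. Keeping the structures of the saddle point and of the minima on both sides as B3LYP-D3(BJ)/def2-SVP gave them, the barrier in electronic energy above the reactant at its lowest located minimum in the gas phase is 15.4 kcal/mol at B3LYP-D3(BJ)/def2-SVP, 21.7 kcal/mol at M06-2X/def2-TZVP, 19.4 kcal/mol at PBE0-D3(BJ)/def2-SVP, 17.3 kcal/mol at PBE0-D3(BJ)/def2-TZVP and 19.6 kcal/mol at ωB97M-V/def2-TZVP. I take the shifts one by one. Set against B3LYP-D3(BJ)/def2-SVP, M06-2X/def2-TZVP//B3LYP-D3(BJ)/def2-SVP raises the barrier, counted from the reactant at its lowest located minimum, by 6.3 kcal/mol, both in electronic energy in the gas phase. Next, set against B3LYP-D3(BJ)/def2-SVP, PBE0-D3(BJ)/def2-SVP//B3LYP-D3(BJ)/def2-SVP raises the barrier, counted from the reactant at its lowest located minimum, by 4.0 kcal/mol, both in electronic energy in the gas phase. And set against B3LYP-D3(BJ)/def2-SVP, PBE0-D3(BJ)/def2-TZVP//B3LYP-D3(BJ)/def2-SVP raises the barrier, counted from the reactant at its lowest located minimum, by 1.9 kcal/mol, both in electronic energy in the gas phase.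

I turn to where the step leads. The product is an open chain: C4 and C3 share a double bond, and O9 is doubly bonded to C7, beside the trifluoromethyl group. The ring opening has a reaction energy of -33.7 kcal/mol in electronic energy between the minima at the two ends of the path at B3LYP-D3(BJ)/def2-SVP in the gas phase. The same path has a reaction energy of -27.9 kcal/mol in electronic energy between the minima at the two ends of the path at ωB97M-V/def2-TZVP//B3LYP-D3(BJ)/def2-SVP in the gas phase.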